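Student: When someone quotes "the barrier" of this cycloaddition, which number do they mean?

Tutor: Look at the structures before any number. The dipole `[CH:8]#[N+:6][O-:5]` is a chain of three heavy atoms, with a hydrogen on C8 and a formal negative charge on O5. In the alkene `O=[N+]([O-])/[CH:7]=[CH:9]/C1CC1`, C7 carries the nitro group and C9 carries the cyclopropyl ring, on opposite sides of the double bond. C8-C7 forms and O5-C9 forms, so a ring closes. The product `O=[N+]([O-])[C@@H]1C=NO[C@H]1C1CC1` is a ring of five atoms that keeps the two substituents on neighbouring carbons.

From the structures alone, a forecaster reasoned that the nitro group should pull electron density out of the alkene and make it a good partner for the dipole. It reasoned that the dipole would meet few obstacles on its approach, so the climb was expected to be an easy one. The forecaster argued that trading a triple and a double bond for two new single bonds should release a great deal of energy, and that the two substituents would hardly change this.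

Now a convention is needed: what follows is electronic energy at ωB97M-V/def2-TZVP on geometries from B3LYP-D3(BJ)/def2-SVP in the gas phase wherever nothing else is named, with each barrier counted from the separated molecules. For the saddle point the calculation finds a 13.8 kcal/mol barrier in electronic energy above the separated molecules at ωB97M-V/def2-TZVP//B3LYP-D3(BJ)/def2-SVP in the gas phase. Concerning that climb, the blind forecast of 10.0 kcal/mol for the barrier in electronic energy above the separated molecules at ωB97M-V/def2-TZVP//B3LYP-D3(BJ)/def2-SVP in the gas phase lies 3.8 kcal/mol under the calculated value. On the energy of the whole step, the blind forecast of -46.0 kcal/mol for the reaction energy in electronic energy between the separate, relaxed molecules of the two sides at ωB97M-V/def2-TZVP//B3LYP-D3(BJ)/def2-SVP in the gas phase lies 0.4 kcal/mol under the calculated value and counts as a hit.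

The same saddle point can be quoted in other kinds of energy, and we walk through them in turn. For the vibrations at rest, going from electronic energy to electronic energy with zero-point energy at B3LYP-D3(BJ)/def2-SVP in the gas phase raises the barrier, counted from the separated molecules, by 1.2 kcal/mol. With the thermal terms, going from electronic energy to enthalpy at B3LYP-D3(BJ)/def2-SVP in the gas phase moves the barrier, counted from the separated molecules, by 0.3 kcal/mol, which counts as about the same. The next kind gives a 26.1 kcal/mol barrier in free energy (harmonic, 1 atm) above the separated molecules at ωB97M-V/def2-TZVP//B3LYP-D3(BJ)/def2-SVP in the gas phase.

The harmonic formula can be replaced by the treatment after Grimme: each vibration's entropy is placed between that of a harmonic oscillator and that of a free rotor, closer to the rotor the softer the vibration, while zero-point energy and enthalpy stay harmonic. This treatment yields a 26.5 kcal/mol barrier in free energy (low modes after Grimme, 1 atm) above the separated molecules at ωB97M-V/def2-TZVP//B3LYP-D3(BJ)/def2-SVP in the gas phase. What remains is the standard state, and with it changed the computed value is a 24.6 kcal/mol barrier in free energy (low modes after Grimme, 1 M) above the separated molecules at ωB97M-V/def2-TZVP//B3LYP-D3(BJ)/def2-SVP in the gas phase.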